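The cyanate `CCO/[CH:7]=[CH:8]\[CH2:2][O:1][C:9]#[N:6]` has an ethoxy group on C7, and C7 is joined by a double bond to C8. C8 is bonded to the methylene carbon C2, C2 to the oxygen O1, and O1 to the cyano carbon C9, which is triply bonded to N6. The step as drawn is `CCO/[CH:7]=[CH:8]\[CH2:2][O:1][C:9]#[N:6]>>CCO[C@@H:7]([CH:8]=[CH2:2])[N:6]=[C:9]=[O:1]`. The step drawn here, read from left to right, is a [3,3]-sigmatropic rearrangement of an allylic cyanate or thiocyanate to an isocyanate or isothiocyanate. N6-C7 forms and O1-C2 breaks. C8-C7 drops to a single bond. C2-C8 rises to a double bond, and C9-O1 rises to a double bond. N6-C9 is drawn triple on the left and double on the right. On the right, C7 carries both the ethoxy oxygen and N6.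

From these structures the forecaster reasoned that O1, C2, C8, C7, N6 and C9 would form one cyclic array. It reasoned that the breaking and forming bonds would be coupled through that array. No intermediate should then be possible, and the path should run in a single stage. The ethoxy group on C7 should push electron density through the allylic array toward C2, and the departing O1-C2 bond should profit from that push. The forecaster expected this donor to lower the barrier below that of a bare allyl cyanate. It judged the isocyanate to be much more stable than the cyanate. A strongly exothermic shift should have an early transition state, closer to the reactant geometry. In that transition state O1-C2 was expected to be stretched well ahead of N6-C7 formation.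

For the path itself, energies are given in electronic energy at B3LYP-D3(BJ)/def2-SVP in the gas phase and a barrier is counted from the minimum at the reactant end of the path, unless something else is named. Charges are IAO charges and bond orders are Wiberg bond orders in the IAO basis. The bonds to watch are N6-C7 and O1-C2. In the calculation, once 3% of the stretch of the path in which the bonds change lies behind, the electronic energy at B3LYP-D3(BJ)/def2-SVP in the gas phase has come to 4.0 kcal/mol above the minimum at the reactant end of the path; N6-C7 measures 2.89 Å (bond order 0.02), O1-C2 measures 1.61 Å (0.71).

Where does the transition state lie? The transition state is reached at 25% of the stretch of the path in which the bonds change. The blind forecast that the transition state would be early holds: at the transition state the two forming and breaking bonds stand, on average, at 33% of their change in bond order; under 40% counts as early and over 60% as late, so it is early; the per cent of the stretch measures something else, the place on the way.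

How high is the barrier? The calculation gives a barrier of 11.7 kcal/mol in electronic energy above the minimum at the reactant end of the path at ωB97M-V/def2-TZVP//B3LYP-D3(BJ)/def2-SVP in the gas phase. Beside it stands a barrier of 8.2 kcal/mol in electronic energy above the minimum at the reactant end of the path at B3LYP-D3(BJ)/def2-SVP in the gas phase. The blind forecast of 20.0 kcal/mol for the barrier in electronic energy above the minimum at the reactant end of the path at B3LYP-D3(BJ)/def2-SVP in the gas phase turned out 11.8 kcal/mol too high.

Do N6-C7 and O1-C2 change together or one after the other? The blind forecast that O1-C2 would change before N6-C7 along the path holds: along the path N6-C7 lags behind O1-C2. O1-C2 has made half of its change by 21% of the stretch of the path in which the bonds change, while N6-C7 has made half of its change by 72% of that stretch. As to the form of the path, the blind forecast that the path would run in one stage holds: the path has a single stage.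

Now back to N6-C7 and O1-C2. On the computed path, once 99% of the stretch of the path in which the bonds change lies behind, the electronic energy at B3LYP-D3(BJ)/def2-SVP in the gas phase has come to 16.7 kcal/mol below the minimum at the reactant end of the path; N6-C7 measures 1.54 Å (bond order 0.84), O1-C2 measures 2.89 Å (0.01). From the point at 99% of that stretch the energy has 10.3 kcal/mol yet to fall to the minimum at the product end of the path. The step has a reaction energy that comes to -27.0 kcal/mol in electronic energy between the minima at the two ends of the path at B3LYP-D3(BJ)/def2-SVP in the gas phase.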